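`[RhH2+:5]<-1<-2(<-[CH:7](c3[n:4]cc(C#Cc4nc(sc4)C)cc3)=[CH2:6]2)(<-[OH:8]C)<-[P:3](CC[P:2]1(C(C)C)C(C)C)(C(C)C)C(C)C`

Start with what stays the same on both sides of the step. The pyridine ring keeps its nitrogen N4 and carries, through an alkyne, a thiazole ring with a methyl group. P2 and P3 stay joined by their ethane bridge, each with its pair of isopropyl groups. Methanol stays on the metal through its oxygen, with H8 on that oxygen, and a hydride stays on Rh5 throughout. Here is the step, and keep your eye on the vinyl group of the pyridine ring.

`[RhH2+:5]<-1<-2(<-[CH:7](c3[n:4]cc(C#Cc4nc(sc4)C)cc3)=[CH2:6]2)(<-[OH:8]C)<-[P:3](CC[P:2]1(C(C)C)C(C)C)(C(C)C)C(C)C>>[RhH+:5]<-1(<-[OH:8]C)([C@H:7](c2[n:4]cc(C#Cc3nc(sc3)C)cc2)[CH3:6])<-[P:2](C(C)C)(CC[P:3]1(C(C)C)C(C)C)C(C)C`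

The origin of coordinates and energies is a neural network potential named OrbMol v2. Now read the drawing from the metal outward. What sits on Rh5? In the starting complex Rh5 bears bis(diisopropylphosphino)ethane and methanol. Rh5 also holds its hydrides and the vinyl group, whose carbons C7 and C6 lend electrons side-on. What happens here is an insertion of an alkene into one rhodium-hydrogen bond of a cationic dihydride. Which atoms move? C6-H5 forms while Rh5-H5 and Rh5-C6 turn into an agostic contact. In the product, C7 is bonded to Rh5 and to the pyridine ring, and C6 has become a methyl group carrying the former H5.

What does that product drawing leave out? The drawing leaves it out, but at the end H5 and C6 are still held by Rh5, an agostic contact. Does the alkene need to swing round first? At the start the alkene is already lined up with the bond from Rh5 to H5. Does the methanol reach the pyridine nitrogen? The distance H8···N4 is 1.7 Å at all three points. How is the charge handled? The whole bears one positive charge, with no counterion.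

Now follow the shape through the three points, beginning with the hydrogen on the move. Rh5-H5 is 1.57 Å in the first minimum, 1.61 Å in the transition structure and 1.85 Å in the second minimum. Rh5-C6 runs from 2.22 Å in the first minimum to 2.22 Å in the transition structure and to 2.33 Å in the second minimum. Now turn to the carbon that stays on the metal. At the transition state Rh5-C7 is 2.18 Å, in the second minimum 2.10 Å. In the first minimum C7-C6 is 1.39 Å, at the saddle point 1.42 Å, in the second minimum 1.50 Å. The angle Rh5-H5-C6 goes from 76° in the first minimum to about 85° in the transition structure and to 98° in the second minimum. And the phosphorus atoms? Rh5-P2 runs from 2.38 Å in the first minimum to 2.34 Å at the transition state and to 2.24 Å in the second minimum, while Rh5-P3 goes from 2.27 Å in the first minimum to 2.30 Å at the transition state and to 2.34 Å in the second minimum. What about the new bond? No length is given for C6-H5 in the transition structure, where the method is less certain, and C6-H5 is 1.18 Å in the second minimum.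

What remains is the energy. OrbMol v2 was fitted to ωB97M-V/def2-TZVPD; a small network taught at this level on like steps corrected its electronic energies. Zero-point energy is not part of the electronic energies, while a hydrogen moves in this step. Values are gas-phase electronic energy, counted from the starting minimum. The forward step has a barrier of 1.8 kcal/mol. The barrier rests on one initial conformer. The second minimum sits 5.0 kcal/mol below the first. The profile then gives 6.8 kcal/mol for the reverse step. How far can you trust these figures? One barrier of the step, forward or back, lies near the method's error. And what sits outside the picture? Forms with the ligands rearranged were not computed.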